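In `C=[CH:6][N@@H+:1](O)[O-:7]>>C=[CH:6][O:7][NH:1]O`, C6-O7 forms and N1-C6 breaks. What changes in this step is this: a carbon-oxygen bond forms and a carbon-nitrogen bond breaks; the class of this step holds steps that start from one molecule, taken from a public data set and computed anew, that share one pattern of such changes with it. Of a structure only the changing bonds, and which of them have an atom in common, decide on membership; 10 non-hydrogen atoms is the largest member's size.

Which atom do the two bonds share? C6 is the atom the two bonds have in common. In the reactant, C6 and O7 are both attached to N1, and no bond joins them to each other.

What is the reactant? It is a single molecule in which nitrogen N1 bears four groups: a vinyl group attached through C6, the oxygen O7, a hydroxyl group and one hydrogen. N1 carries a formal positive charge and O7 a formal negative charge, so the molecule as a whole is neutral.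

What sits at the other reacting atoms? C6 is the inner carbon of the vinyl group, with one hydrogen and a double bond to a methylene end. O7 is a terminal oxygen, bonded to N1 alone.

Where do the three reacting atoms meet? At the saddle point N1, C6 and O7 form a ring of three atoms.

What is new in the product? O7 now bears two bonds, to C6 and to N1, and the vinyl group stands on oxygen. Neither N1 nor O7 carries a formal charge.

One level throughout, B3LYP-D3(BJ)/def2-SVP, geometries and harmonic frequencies included; 298.15 K, an ideal gas at 1 atm; in this class one molecule passes through the saddle point; each barrier is taken from the minimum at the reactant end of the path. To reach a free energy of activation the electronic barrier is corrected for zero-point energy, for thermal enthalpy and, through minus the temperature times its change, for entropy. In electronic energy the barrier is 41.6 kcal/mol, in free energy 41.2 kcal/mol: this step's correction comes to -0.4 kcal/mol. -2.3 kcal/mol is the median correction over 137 of the class's steps, and -3.4 kcal/mol to -0.6 kcal/mol holds four in five of them; the step told here lies over that range. To estimate a further step of this class, take 2.3 kcal/mol off its electronic barrier and expect to be within 1.7 kcal/mol, as for at least four in five counted steps. Here: 39.3 kcal/mol with the median correction, 41.2 kcal/mol by the calculation: 1.9 kcal/mol apart, outside the margin.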